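The forecaster thought the terminal, formally negative oxygen the atom to watch. The step as drawn is `FC(F)(F)C[C:1](CC(F)(F)F)=[O+:7][O-:2]>>FC(F)(F)C[C:1]1(CC(F)(F)F)[O:2][O:7]1`. As drawn, from left to right, this step is a closure of a carbonyl oxide to a dioxirane. In the reactant, C1 carries two methylene groups, each ending in a trifluoromethyl group, and C1 is double-bonded to O7, which bears O2. The product holds a three-membered ring of one carbon and two oxygens. C1-O2 forms, and C1-O7 drops to a single bond.

O2 was expected to swing around and attach to C1. The forecaster reasoned that closure would collapse a delocalized, partly charge-separated carbon-oxygen-oxygen unit into ordinary single bonds. It reasoned that the loss of delocalization at the carbon would keep a real barrier in place. The forecaster argued that the fluorines would pull electron density inductively from C1. That pull should reduce the weight of the form with positive C1 and negative O2, and it should leave the carbonyl oxide somewhat less stabilized. The barrier was therefore expected to come out somewhat under that of a simple dialkyl carbonyl oxide. The forecaster judged that the forming C1-O2 distance would lie well short of the nonbonded separation in the reactant. That distance should also stay far from a normal single bond. The forecaster concluded that a downhill step with a real barrier would have a central transition state.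

Unless something else is named, an energy here is an electronic energy at ωB97X-D/def2-TZVP on geometries from B3LYP-D3(BJ)/def2-SVP in the gas phase, and a barrier is counted from the reactant at its lowest located minimum. The calculation gives a barrier in electronic energy above the reactant at its lowest located minimum at ωB97X-D/def2-TZVP//B3LYP-D3(BJ)/def2-SVP in the gas phase that comes to 23.6 kcal/mol. The blind forecast of 19.0 kcal/mol for the barrier in electronic energy above the reactant at its lowest located minimum at ωB97X-D/def2-TZVP//B3LYP-D3(BJ)/def2-SVP in the gas phase lies 4.6 kcal/mol under the calculated value. Across the whole step there is a reaction energy in electronic energy between the separate, relaxed molecules of the two sides at ωB97X-D/def2-TZVP//B3LYP-D3(BJ)/def2-SVP in the gas phase that comes to -25.0 kcal/mol.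

The saddle point on this path has a single imaginary frequency of 491i cm-1. Its optimised structure has C1-O2 measuring 1.99 Å at the transition state. The forecast of 1.95 Å for C1-O2 is 0.04 Å shorter than the calculated value and counts as a hit. The ring closes with C1-O2 measuring 1.39 Å at the product end of the path.

What remains is the electronic state of the saddle point and the distance travelled along the path. The bond orders are of Wiberg's kind, in the IAO basis and the charges are IAO charges, at B3LYP-D3(BJ)/def2-SVP. Charges come first, with 0.28 e on C1 at the reactant end of the path set beside 0.41 e on C1 at the transition state. On the terminal oxygen the pair is -0.42 e on O2 at the reactant end of the path and -0.40 e on O2 at the transition state. For the two bonds of the carbon, the computed structure has a C1-O2 bond order of 0.41 and a C1-O7 bond order of 1.35. C1-O2 has made 12% of its change in bond order. Along the path the bonds change in one stage. The blind forecast that the transition state would be central does not hold: this is an early transition state.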